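The starting compound is `C=CCCC(=C)C1CC1`, with labels `C1CC1[C:2]([CH2:9][CH2:1][CH:5]=[CH2:3])=[CH2:7]`. C2 carries a cyclopropyl ring, a double bond to the methylene end C7, and a single bond to the methylene carbon C9. C9 is joined to the methylene carbon C1, C1 to C5, and C5 holds a double bond to the methylene end C3. No heteroatom and no formal charge stands anywhere in the chain.

Which bonds must change? C3-C7 forms between the two methylene ends. C1-C9 breaks in the middle of the chain. C5-C1 rises to a double bond and C9-C2 rises to a double bond. C3-C5 drops to a single bond and C2-C7 drops to a single bond. The reacting atoms form a ring of six atoms at the transition state, in the boat shape, and the cyclopropyl ring on C2 stays as it is. Written without labels, the product is `C=CCCC(=C)C1CC1`, the same compound as the reactant.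

What would one expect from the structures alone? The forecaster reasoned that reactant and product are identical and that the transition state should therefore be the symmetric midpoint of the path. It reasoned that breaking and forming would then proceed in step, with neither bond leading. The forecaster expected a single passage with no intermediate. On the height, the forecaster argued that the eclipsed boat would bring repulsion between the two three-carbon halves and poorer overlap, so that the barrier should be clearly above that of a chair. It thought that the cyclopropyl ring could donate somewhat to the six-carbon array and would take only a small amount off the barrier.

Two conventions are needed for the walk along the path. For the energies, barriers are counted from the minimum at the reactant end of the path; unless something else is named they are given in electronic energy, in the gas phase, at B3LYP-D3(BJ)/def2-SVP. For the bonds, charges are IAO charges and bond orders are Wiberg bond orders in the IAO basis.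

Where do the two sigma bonds stand on the way up? The calculation gives that at 27% of the stretch of the path in which the bonds change the electronic energy at B3LYP-D3(BJ)/def2-SVP in the gas phase is 29.6 kcal/mol above the minimum at the reactant end of the path, with C3-C7 at 2.44 Å (bond order 0.13), C1-C9 at 1.89 Å (0.77).

How high is the top? The calculation gives a barrier of 38.5 kcal/mol in electronic energy above the minimum at the reactant end of the path at B3LYP-D3(BJ)/def2-SVP in the gas phase. On the same geometry it gives a barrier of 44.4 kcal/mol in electronic energy above the minimum at the reactant end of the path at ωB97M-V/def2-TZVP//B3LYP-D3(BJ)/def2-SVP in the gas phase. On the height, the blind forecast of 41.0 kcal/mol for the barrier in electronic energy above the minimum at the reactant end of the path at B3LYP-D3(BJ)/def2-SVP in the gas phase came out 2.5 kcal/mol too high.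

Where on the path does the top lie? In the calculation, the transition state comes at 52% of the stretch of the path in which the bonds change. On its position, the blind forecast that the transition state would be central holds: judged by how far the bond changes have come, the transition state is central.

Do the two bonds change as a pair? The calculation gives that C1-C9 is half changed at 47% of the stretch of the path in which the bonds change, and that C3-C7 is half changed at 56% of that stretch. On the sequence, the blind forecast that the two bonds would change together along the path has the numbers leaning against it: they put the breaking of C1-C9 ahead, though not by enough on every measure for a firm call.

What remains to look at is the product side, where C3 and C7 have come close and C1 and C9 stand apart. There the calculation gives that at 96% of the stretch of the path in which the bonds change the electronic energy at B3LYP-D3(BJ)/def2-SVP in the gas phase is 17.7 kcal/mol above the minimum at the reactant end of the path, with C3-C7 at 1.67 Å (bond order 0.91), C1-C9 at 2.60 Å (0.05).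

How many stages does the path have? On that, the blind forecast that the path would run in one stage holds: the path has a single stage.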